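Read the groups on the reacting atoms off the drawing: `Fc1c(F)c(F)c([N:4]=[N+:2]=[N-:3])c(F)c1F.CS(=O)(=O)[C:5]#[N:9]>>CS(=O)(=O)[c:5]1[n:4](-c2c(F)c(F)c(F)c(F)c2F)[n:2][n:3][n:9]1`. As drawn, from left to right, this step is a 1,3-dipolar cycloaddition of an organic azide to a cyano group.

The azide is a chain of three nitrogens, N4, N2, N3. N4 is bonded to a pentafluorophenyl group, a benzene ring with fluorine on each of its other five carbons, so both ring positions next to the attachment point bear fluorine. N2, in the middle of the chain, carries the formal plus charge. N3, at the open end, carries the formal minus charge and has no substituent. The partner carries the cyano group: C5 is its carbon, bonded to the sulfur of a methylsulfonyl group, and that sulfur holds two oxygens and a methyl group. N9 is the cyano nitrogen, with nothing on it beyond its triple bond to C5.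

Two bonds form. N4-C5 joins the aryl-bearing nitrogen of the azide to the sulfonyl-bearing carbon of the partner. N3-N9 joins the open end of the azide chain to the cyano nitrogen. C5-N9 is the triple bond of the cyano group on the left of the arrow and a ring bond on the right. The product has a five-membered ring of one carbon and four nitrogens, in which C5 bears the methylsulfonyl group and N4 bears the pentafluorophenyl group, and it has no formal charges.

The two barriers are taken from the separated molecules; one level serves throughout, B3LYP-D3(BJ)/def2-SVP in the gas phase, for geometries and harmonic frequencies too; in this class two molecules meet at the saddle point. To the electronic barrier is added the change in zero-point energy, the energy that a molecule's vibrations keep even at absolute zero. This step's barrier goes from 8.6 kcal/mol in electronic energy to 9.6 kcal/mol with zero-point energy: by +1.0 kcal/mol. Four in five of 31 counted steps of the class show a correction from +0.7 kcal/mol to +1.1 kcal/mol, median +0.9 kcal/mol; this step's correction lies inside that range. To estimate a further step of this class, add 0.9 kcal/mol to its electronic barrier and expect to be within 0.2 kcal/mol, as for at least four in five counted steps. Checked on this step itself: 9.5 kcal/mol from the rule, 9.6 kcal/mol from the calculation, a distance of 0.1 kcal/mol, inside the margin. B3LYP-D3(BJ)/def2-SVP puts this step's electronic barrier too low: on the same geometries ωB97M-V/def2-TZVP gives 15.8 kcal/mol.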